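`C[Si](C)(C)C[C:7]1=[N:4][C@H:1](C)[CH2:2]1`

I begin at the reacting atoms and what they carry. C7 bears a trimethylsilylmethyl group. C1 bears a methyl group and one hydrogen. C2 is a ring methylene. N4 has no substituent of its own. I write the step down now: `C[Si](C)(C)C[C:7]1=[N:4][C@H:1](C)[CH2:2]1>>C[Si](C)(C)C[C:7](=[CH2:2])/[N:4]=[CH:1]\C`. The reactant is a four-membered ring holding one carbon-nitrogen double bond. The product is an open chain holding one carbon-carbon and one carbon-nitrogen double bond. The step drawn here, read from left to right, is a four-electron ring opening of a 1-azetine.

Now the bookkeeping. C2-C1 breaks. Nothing new forms between separate atoms. C2-C7 rises to a double bond. N4-C1 rises to a double bond. C7-N4 drops to a single bond. That is four bonds to follow. How far does C2-C1 stretch at the transition state? Do the other three bonds keep pace with it? Which end of the breaking bond takes up charge? How high is the climb, and where does the step end? I take them in turn.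

I start with the stretch. The calculation has C2-C1 measuring 1.56 Å at the reactant end of the path, and then C2-C1 measuring 2.16 Å at the transition state.

Next, the bond orders. The charges are IAO charges and the bond orders are of Wiberg's kind, in the IAO basis, at B3LYP-D3(BJ)/def2-SVP. I look at the two bonds that give up order, and the optimised structure has C2-C1 with a bond order of 0.55 at the transition state and C7-N4 with a bond order of 1.50. The two that take on order stand beside them, with C2-C7 with a bond order of 1.32 and N4-C1 with a bond order of 1.35. C2-C1 has covered 46% of the way to its product bond order.

Now the two ends of the breaking bond. I read C2 with a charge of -0.29 e at the reactant end of the path and C1 with a charge of 0.03 e. Beside them I set C2 with a charge of -0.38 e at the transition state and C1 with a charge of 0.08 e.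

Where does this structure lie between reactant and product? The transition state is central. Does the path pass through one event or several? Along the path the bonds change in one stage.

That leaves the energy. The level is ωB97M-V/def2-TZVP//B3LYP-D3(BJ)/def2-SVP in the gas phase and the energies are given in enthalpy, unless something else is named; a barrier is counted from the reactant at its lowest located minimum. How high is the climb? The calculation gives a barrier of 39.9 kcal/mol in enthalpy above the reactant at its lowest located minimum at ωB97M-V/def2-TZVP//B3LYP-D3(BJ)/def2-SVP in the gas phase. And where does the step end? The open chain comes out with a reaction energy of 0.3 kcal/mol in enthalpy between the separate, relaxed molecules of the two sides at ωB97M-V/def2-TZVP//B3LYP-D3(BJ)/def2-SVP in the gas phase.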